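The bonds to be made and broken go by their atom labels in `[H]/[N:7]=[CH:5]/[O:9][C:2](C)=O>>C[C:2](=O)[NH:7][CH:5]=[O:9]`. The steps of one class all share one pattern of changing bonds between the same elements; in this step a carbon-nitrogen bond forms, a carbon-oxygen bond breaks, a carbon-oxygen single bond becomes a double bond and a carbon-nitrogen double bond becomes a single bond; the members are steps that start from one molecule, taken from two public data sets and computed anew. Of a structure only the changing bonds, and which of them have an atom in common, decide on membership; 9 non-hydrogen atoms is the largest member's size.

What do you have on the left? One molecule, a chain that runs from the methyl group through the carbonyl carbon C2 to O9, then on to C5 and N7. C2 bears the methyl group and a carbonyl oxygen and is joined to O9 by a single bond. C5 carries one hydrogen and is joined to O9 by a single bond and to N7 by a double bond. N7 carries one hydrogen of its own. Where does the acetyl group on O9 end up? On N7. C2-N7 forms and C2-O9 breaks, O9-C5 rises to a double bond and C5-N7 drops to a single bond. All four changes belong to the same step, and at the saddle point C2, N7, C5 and O9 form a ring of four atoms. What is new in the product `C[C:2](=O)[NH:7][CH:5]=[O:9]`? N7 now bears the acetyl group, C5 and a hydrogen, and C5 has become a formyl carbon with O9 as its carbonyl oxygen. Two carbonyl groups now stand on one nitrogen.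

Electronic energies in the gas phase, barriers from the minimum at the reactant end of the path; both levels on geometries from B3LYP-D3(BJ)/def2-SVP. This step's barrier is 24.3 kcal/mol at M06-2X/def2-TZVP and 21.6 kcal/mol at ωB97M-V/def2-TZVP: it moves by -2.7 kcal/mol. Eight of ten of the 50 steps of its class computed alike show a move between -4.6 kcal/mol and -2.2 kcal/mol, with a median of -2.9 kcal/mol: this step lies inside that span. The barrier at ωB97M-V/def2-TZVP of a next step computed alike is estimated by its barrier at M06-2X/def2-TZVP with the class's median added, give or take 1.7 kcal/mol: it held in eight of ten or more of these steps. If nothing is added, this step's barrier at M06-2X/def2-TZVP is 2.7 kcal/mol off the one at ωB97M-V/def2-TZVP; the sum with the median, 21.4 kcal/mol, is 0.2 kcal/mol off, within the allowance. This step belongs to the 50 steps counted.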